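The forecaster thought of the bicyclic frame before anything else. In `CC[C@@H]1[C@@H]2[CH2:8][C@@H:1]2[O:3]1` a four-membered ring holding O3 shares an edge with a three-membered carbon ring. C1 lies on that shared edge, carries H1, and is bonded to O3 and to the methylene carbon C8.

What has to happen to reach `CC[C@@H]1[C@H]([CH3:8])[C-:1]=[O+:3]1`? C1-C8 breaks, C1-H1 breaks and C8-H1 forms. C8 ends as a methyl group. C1 ends with two neighbours and no hydrogen, and it is drawn with a negative formal charge beside a positively charged O3. The three reacting atoms C1, H1 and C8 make up a ring of three atoms at the transition state.

How would such a step look to somebody who has only the drawings? The forecaster reasoned that the forward direction creates a divalent carbon and gives up a whole carbon-carbon bond. It thought that lone-pair donation from O3 would ease the cost of that carbon only in part. The forecaster concluded that the product should lie high above the reactant, and that the barrier should be high as well.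

Where on the path would the saddle point then sit? The forecaster argued that a costly step should have a transition state that looks like its product. It expected a late transition state. The ring bond from C1 to C8 was expected to be almost gone there. The hydrogen was expected to be displaced toward C8, and its old bond to C1 should then be stretched markedly beyond a normal length.

Now the geometry that the calculation gives. The starting minimum has C1-C8 at 1.49 Å at the reactant end of the path and C1-H1 at 1.09 Å. The saddle point shows 1.38 Å for C8-H1 and 1.31 Å for C1-H1 and 1.93 Å for C1-C8 at the transition state. On the two bonds that hold the hydrogen, C8-H1 at the transition state, 1.38 Å, is longer than C1-H1, 1.31 Å.

How is the bonding distributed at that point? A convention is needed here: bond orders are Wiberg bond orders in the IAO basis and charges are IAO charges, at B3LYP-D3(BJ)/def2-SVP. The calculation gives a C8-H1 bond order of 0.39 at the transition state, and the bond order of C1-H1 at the transition state, 0.54, and that of C1-C8, 0.53, are about the same. The bond to oxygen has an O3-C1 bond order of 1.12 at the transition state. Averaged over the bonds, the three forming and breaking bonds have made 43% of their change in bond order on average.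

What moves when the system crosses the saddle point? The calculation finds a single imaginary frequency of 1197i cm-1. Within that mode, of the stretching of the three forming and breaking bonds in the imaginary mode, C8-H1 makes up 62%, and of the stretching of the three forming and breaking bonds in the imaginary mode, C1-C8 makes up 1%. As for the course of the whole step, the path runs in one stage.

How high is the climb? A word on the energies is due: unless something else is named, an energy here is an electronic energy at ωB97M-V/def2-TZVP on geometries from B3LYP-D3(BJ)/def2-SVP in the gas phase, and a barrier is counted from the minimum at the reactant end of the path. The calculation gives a barrier of 55.0 kcal/mol in electronic energy above the minimum at the reactant end of the path at ωB97M-V/def2-TZVP//B3LYP-D3(BJ)/def2-SVP in the gas phase. The other end of the path is described by a reaction energy of 25.2 kcal/mol in electronic energy between the minima at the two ends of the path at ωB97M-V/def2-TZVP//B3LYP-D3(BJ)/def2-SVP in the gas phase.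

The guesses can now be taken one at a time. On the height of the climb, the blind forecast of 58.0 kcal/mol for the barrier in electronic energy above the minimum at the reactant end of the path at ωB97M-V/def2-TZVP//B3LYP-D3(BJ)/def2-SVP in the gas phase came out 3.0 kcal/mol too high.

On the bond between the hydrogen and its old carbon, the blind forecast of 1.40 Å for C1-H1 at the transition state came out 0.09 Å too long, which counts as a hit.

On the ring bond, the forecast of 2.15 Å for C1-C8 came out 0.22 Å too long.

On the place of the saddle point along the path, the blind forecast that the transition state would be late does not hold: this is a central transition state.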